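You start from the groups on the reacting atoms in `[H]/N=[C:8](\[NH:9]O)[N:6](N)[CH:5]=C>>N=[C:8]=[N:6]N.C=[CH:5][NH:9]O`: C8 bears three nitrogens, namely N9, N6 and an imine nitrogen, and N6 bears an amino group beside C8 and C5. A carbon-nitrogen bond forms, two carbon-nitrogen bonds break and a carbon-nitrogen single bond becomes a double bond: this pattern the step shares with the other members of its class, steps that start from one molecule, all from a public data set, all recomputed alike. Membership goes by the changing bonds and by which of them share an atom, not by what else the molecule bears; the largest member has 10 non-hydrogen atoms.

What sits on N9? A hydroxy group and one hydrogen, with C8 as its third neighbour. And on C5? It is the inner carbon of a vinyl group, with one hydrogen and a double bond to a methylene end. At C8 the one double bond in the reactant goes to the imine nitrogen, and N6 has no hydrogen. Which bonds change, then? The new bond N9-C5 forms, while N6-C5 and N9-C8 break. N6-C8 rises to a double bond. At the saddle point N9, C8, N6 and C5 form a ring of four atoms. What do you get out? Two molecules. In `N=[C:8]=[N:6]N` the new feature is the pair of double bonds at C8, one to N6 and one to the imine nitrogen. In `C=[CH:5][NH:9]O` the vinyl group now stands on N9, next to the hydroxy group and the hydrogen.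

Electronic energies in the gas phase, barriers from the minimum at the reactant end of the path; both levels on geometries from B3LYP-D3(BJ)/def2-SVP. This step's barrier is 70.7 kcal/mol at M06-2X/def2-TZVP and 69.8 kcal/mol at ωB97M-V/def2-TZVP: it moves by -0.9 kcal/mol. Eight of ten of the 162 steps of its class computed alike show a move between -1.9 kcal/mol and -0.5 kcal/mol, with a median of -1.2 kcal/mol: this step lies inside that span. Add the class's median to a barrier at M06-2X/def2-TZVP: in eight of ten or more of these steps the sum lay within 0.7 kcal/mol of the barrier at ωB97M-V/def2-TZVP; on a next step of the class allow for as much. With nothing added this step's barriers at M06-2X/def2-TZVP and at ωB97M-V/def2-TZVP lie 0.9 kcal/mol apart; the sum with the median, 69.5 kcal/mol, is 0.3 kcal/mol off, within the allowance. The 162 steps counted include this step.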